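`[N-:5]=[N+:7]=[O:2].C[Si](C)(C)O[CH:1]=[CH2:8]`

Two bonds have to be made here, O2-C1 and N5-C8, and the reaction as drawn is `[N-:5]=[N+:7]=[O:2].C[Si](C)(C)O[CH:1]=[CH2:8]>>C[Si](C)(C)O[C@@H:1]1[O:2][N:7]=[N:5][CH2:8]1`.

As drawn, from left to right, this step is a 1,3-dipolar cycloaddition of nitrous oxide to an alkene.

One partner, nitrous oxide, is an open chain of three atoms. N7 stands at its centre with a positive formal charge and is joined by double bonds to N5 and to O2, and N5 carries the negative formal charge. The other partner is an alkene with the double bond C1-C8. C1 bears one hydrogen and a trimethylsilyloxy group, attached through the oxygen of that group, and C8 is a methylene end. The two ends of the chain meet the two alkene carbons in a fixed way: O2 bonds to the substituted carbon C1, and N5 bonds to the methylene carbon C8. No bond is broken outright in the drawing. O2-N7 drops to a single bond, and C1-C8 drops to a single bond. What is new in the product is a five-membered ring that carries no formal charges. C1 now bears O2 and is a stereocentre, drawn in one configuration, and N5 now bears C8.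

Both barriers count from the separated molecules, at B3LYP-D3(BJ)/def2-SVP in the gas phase, with geometries and harmonic frequencies of that level; in this class two molecules meet at the saddle point. The energy that vibrations keep at absolute zero, the zero-point energy, differs between starting point and saddle point: that difference is added to the electronic barrier. This step's barrier is 20.0 kcal/mol in electronic energy and 21.2 kcal/mol with zero-point energy: a correction of +1.2 kcal/mol. Among 80 steps of this class the correction runs from +0.5 kcal/mol to +1.1 kcal/mol in four cases of five, with +0.8 kcal/mol as its median; the step told here lies over that range. A margin of 0.3 kcal/mol around the electronic barrier plus 0.8 kcal/mol took in at least four in five of these steps: keep it for a further step. Checked on this step itself: 20.8 kcal/mol from the rule, 21.2 kcal/mol from the calculation, a distance of 0.4 kcal/mol, outside the margin. This step's electronic barrier is better taken from ωB97M-V/def2-TZVP, which on the same geometries gives 27.0 kcal/mol.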